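In `CS(=O)(=O)[N:7]=[N+:2]=[N-:5].CCC[CH:8]=[CH2:4]>>CCC[C@H:8]1[N:5]=[N:2][N:7](S(C)(=O)=O)[CH2:4]1` I have two bonds to make: N7-C4 and N5-C8. Those are the two that form, and I write them down. C4-C8 drops to a single bond. N7-N2 drops to a single bond. Neither of those is cut, so nothing breaks outright as drawn.

Now I read the atoms. N7 carries the methylsulfonyl group. N2 is the middle nitrogen of the chain of three. N5 is the open end of that chain. C4 is the methylene end of the double bond. C8 bears the propyl chain. N7 goes to C4 and N5 goes to C8, so the product closes a five-membered ring.

The step drawn here, read from left to right, is a 1,3-dipolar cycloaddition of an azide to an alkene.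

I fix my ground next. The saddle point and the minima on both sides were optimised at B3LYP-D3(BJ)/def2-SVP, and I keep those geometries throughout. At the saddle point the reacting atoms form a ring of five atoms. Every other level here is a single point on those geometries. That leaves me with questions. How high is the barrier at the geometry's own level? What do the single points make of this same saddle point? What do they give for the whole step? How far does each barrier stand from the geometry's own number?

What follows is electronic energy at B3LYP-D3(BJ)/def2-SVP in the gas phase, with each barrier counted from the separated molecules, wherever nothing else is named. I begin with the geometry's own level, and the saddle point comes out with a barrier of 12.2 kcal/mol at B3LYP-D3(BJ)/def2-SVP in the gas phase, in electronic energy, above the separated molecules. I take the single points one at a time. The first gives a barrier of 19.1 kcal/mol at B3LYP/6-31G(d)//B3LYP-D3(BJ)/def2-SVP in the gas phase, in electronic energy, above the separated molecules. The second gives a barrier of 16.8 kcal/mol at B3LYP-D3(BJ)/def2-TZVP//B3LYP-D3(BJ)/def2-SVP in the gas phase, in electronic energy, above the separated molecules. The third gives a barrier of 17.2 kcal/mol at M06-2X/6-311+G(d,p)//B3LYP-D3(BJ)/def2-SVP in the gas phase, in electronic energy, above the separated molecules.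

Now the whole step, from the separate molecules to the ring. The geometry's own level gives a reaction energy of -29.9 kcal/mol at B3LYP-D3(BJ)/def2-SVP in the gas phase, in electronic energy, between the separate, relaxed molecules of the two sides. I keep the same order for the single points. The first yields a reaction energy of -23.7 kcal/mol at B3LYP/6-31G(d)//B3LYP-D3(BJ)/def2-SVP in the gas phase, in electronic energy, between the separate, relaxed molecules of the two sides. The second yields a reaction energy of -22.3 kcal/mol at B3LYP-D3(BJ)/def2-TZVP//B3LYP-D3(BJ)/def2-SVP in the gas phase, in electronic energy, between the separate, relaxed molecules of the two sides. The third yields a reaction energy of -33.9 kcal/mol at M06-2X/6-311+G(d,p)//B3LYP-D3(BJ)/def2-SVP in the gas phase, in electronic energy, between the separate, relaxed molecules of the two sides.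

Only now do I set each barrier against the geometry's own number, in that same order. Taking the first single point, from B3LYP-D3(BJ)/def2-SVP to B3LYP/6-31G(d)//B3LYP-D3(BJ)/def2-SVP the barrier, counted from the separated molecules, rises by 6.9 kcal/mol; both barriers are in electronic energy in the gas phase. Then the second: from B3LYP-D3(BJ)/def2-SVP to B3LYP-D3(BJ)/def2-TZVP//B3LYP-D3(BJ)/def2-SVP the barrier, counted from the separated molecules, rises by 4.6 kcal/mol; both barriers are in electronic energy in the gas phase. And the third: from B3LYP-D3(BJ)/def2-SVP to M06-2X/6-311+G(d,p)//B3LYP-D3(BJ)/def2-SVP the barrier, counted from the separated molecules, rises by 5.0 kcal/mol; both barriers are in electronic energy in the gas phase.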